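`c1ccc([CH:8]=[N+:9]=[N-:1])cc1.c1coc([C:2]#[CH:6])c1`

A phenyl ring sits on C8, the carbon end of the diazo group in `c1ccc([CH:8]=[N+:9]=[N-:1])cc1`, and that carbon also bears one hydrogen. A furan ring sits on C2, the inner carbon of the triple bond in `c1coc([C:2]#[CH:6])c1`, while C6 at the other end bears only hydrogen. The terminal nitrogen N1 carries the formal negative charge, and N9 beside it carries the formal positive one.

What becomes of these atoms? The reaction as drawn is `c1ccc([CH:8]=[N+:9]=[N-:1])cc1.c1coc([C:2]#[CH:6])c1>>c1ccc([C@H:8]2[N:9]=[N:1][C:2](c3ccco3)=[CH:6]2)cc1`. The step drawn here, read from left to right, is a 1,3-dipolar cycloaddition of a diazo compound to an alkyne. C8-C6 and N1-C2 form, C2-C6 drops from a triple to a double bond, and C8-N9 drops to a single bond. The ring of the product holds five atoms: C8, N9, N1, C2 and C6.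

How hard should the climb be? Conjugation with both rings should stabilise the reactants and add slightly to the barrier. The forecaster reasoned that the furyl group would polarise the alkyne. It reasoned that the phenyl group would stabilise charge developing at C8. The forecaster judged the gap between the frontier orbitals of the two partners to be modest. The forecaster argued that these effects would work against the rise.

How much energy should the ring closure release? The forecaster reasoned that two pi bonds would be traded for two sigma bonds. That exchange should release energy. The forecaster expected the stabilisation lost by the diazo group to moderate the release.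

What, then, is the height of the saddle point? Unless the sentence names something else, read every energy as electronic energy at ωB97M-V/def2-TZVP on geometries from B3LYP-D3(BJ)/def2-SVP in the gas phase and every barrier as measured from the separated molecules. The calculation finds a barrier of 14.0 kcal/mol at ωB97M-V/def2-TZVP//B3LYP-D3(BJ)/def2-SVP in the gas phase, in electronic energy, above the separated molecules. The blind forecast of 14.0 kcal/mol for the barrier in electronic energy above the separated molecules at ωB97M-V/def2-TZVP//B3LYP-D3(BJ)/def2-SVP in the gas phase is exactly the calculated value and counts as a hit.

What do the other kinds of energy say, starting from that bare electronic energy? With zero-point energy counted, the same saddle point stands at a barrier of 14.9 kcal/mol at ωB97M-V/def2-TZVP//B3LYP-D3(BJ)/def2-SVP in the gas phase, in electronic energy with zero-point energy, above the separated molecules. Enthalpy offers a barrier of 14.6 kcal/mol at ωB97M-V/def2-TZVP//B3LYP-D3(BJ)/def2-SVP in the gas phase, in enthalpy, above the separated molecules.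

Free energy comes next, and its harmonic form shows a barrier of 26.9 kcal/mol at ωB97M-V/def2-TZVP//B3LYP-D3(BJ)/def2-SVP in the gas phase, in free energy (harmonic, 1 atm), above the separated molecules. With the low modes after Grimme, the entry is a barrier of 28.3 kcal/mol at ωB97M-V/def2-TZVP//B3LYP-D3(BJ)/def2-SVP in the gas phase, in free energy (low modes after Grimme, 1 atm), above the separated molecules.

One choice remains open for a free energy. For dissolved molecules the standard state is a concentration of unit molarity for every species, whereas for a gas it is a fixed pressure. The harmonic treatment at that concentration yields a barrier of 25.1 kcal/mol at ωB97M-V/def2-TZVP//B3LYP-D3(BJ)/def2-SVP in the gas phase, in free energy (harmonic, 1 M), above the separated molecules. The low modes after Grimme at the same concentration yield a barrier of 26.4 kcal/mol at ωB97M-V/def2-TZVP//B3LYP-D3(BJ)/def2-SVP in the gas phase, in free energy (low modes after Grimme, 1 M), above the separated molecules.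

Where does the step lead? The path ends with a reaction energy of -51.2 kcal/mol at ωB97M-V/def2-TZVP//B3LYP-D3(BJ)/def2-SVP in the gas phase, in electronic energy, between the minima at the two ends of the path. The geometry level shows a reaction energy of -45.6 kcal/mol at B3LYP-D3(BJ)/def2-SVP in the gas phase, in electronic energy, between the minima at the two ends of the path. The separated molecules show a reaction energy of -55.5 kcal/mol at ωB97M-V/def2-TZVP//B3LYP-D3(BJ)/def2-SVP in the gas phase, in electronic energy, between the separate, relaxed molecules of the two sides. The blind forecast of -50.0 kcal/mol for the reaction energy in electronic energy between the separate, relaxed molecules of the two sides at ωB97M-V/def2-TZVP//B3LYP-D3(BJ)/def2-SVP in the gas phase lies 5.5 kcal/mol over the calculated value.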